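Start with what the drawing shows. The reactant is `C[C:5](C)=[N+:9]([O-:2])[CH:7](C)C`. C5 carries two methyl groups and is doubly bonded to N9. N9 bears a formal positive charge, holds O2 as a formally negative oxygen, and is singly bonded to C7, the methine carbon of an isopropyl group. The product is `C[C:5](C)([N:9]=[O:2])[CH:7](C)C`. There the isopropyl group sits on C5, which now has four carbon or nitrogen neighbours, and N9 keeps only C5 and a doubly bonded O2.

Reading one drawing against the other gives the bookkeeping. C7-N9 breaks. C5-C7 forms. C5-N9 drops to a single bond, and N9-O2 rises to a double bond. The isopropyl group moves from nitrogen to the neighbouring carbon. C5, C7 and N9 make up a three-membered ring at the transition state, and O2 stays outside that ring.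

That leaves several questions open. Does the isopropyl carbon let go of nitrogen and take hold of carbon in one motion, or one after the other? Where on the path is the top of the hill? How high is it?

Two conventions are needed for what comes next. On energies, barriers are counted from the minimum at the reactant end of the path; unless something else is named they are given in electronic energy, in the gas phase, at B3LYP-D3(BJ)/def2-SVP. On bonding, by bond order is meant the Wiberg bond order in the IAO basis, by charge the IAO charge.

Now walk the path from the reactant end and watch C7, the carbon that migrates, and its distances to its old and new partners. The place to stop is the top of the hill: at 43% of the stretch of the path in which the bonds change the electronic energy at B3LYP-D3(BJ)/def2-SVP in the gas phase is 53.0 kcal/mol above the minimum at the reactant end of the path, with C5-C7 at 2.33 Å (bond order 0.30), C7-N9 at 2.10 Å (0.31).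

The height of the hill is the practical question for anyone thinking of using such a shift. The path itself shows a barrier of 53.0 kcal/mol in electronic energy above the minimum at the reactant end of the path at B3LYP-D3(BJ)/def2-SVP in the gas phase. A single-point energy on the same geometries yields a barrier of 54.5 kcal/mol in electronic energy above the minimum at the reactant end of the path at ωB97M-V/def2-TZVP//B3LYP-D3(BJ)/def2-SVP in the gas phase.

Beyond the top, the thing to watch is still C7 and the two distances. Look again close to the product end of the stretch, where the isopropyl group is settling onto its new carbon: at 97% of the stretch of the path in which the bonds change the electronic energy at B3LYP-D3(BJ)/def2-SVP in the gas phase is 23.9 kcal/mol above the minimum at the reactant end of the path, with C5-C7 at 1.71 Å (bond order 0.86), C7-N9 at 2.31 Å (0.04).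

That leaves the matter of sequence for the two bonds to the migrating carbon. In the calculation, along the path C7-N9 changes before C5-C7.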